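Four bonds are at stake between the labelled atoms of `Br[C@H:4]1[CH:6]=[CH:3][O:1]1>>Br/[CH:4]=[CH:6]/[CH:3]=[O:1]`: O1-C4, O1-C3, C6-C4 and C3-C6.

What is the molecule on the left? `Br[C@H:4]1[CH:6]=[CH:3][O:1]1` is a four-membered ring of O1, C3, C6 and C4. O1 is joined to C3 and to C4 by single bonds. C3 and C6 share the one double bond of the ring, and a single bond joins C6 to C4.

What is the molecule on the right? `[O:1]=[CH:3]/[CH:6]=[CH:4]/Br` is an open chain. C3 is an aldehyde carbon with O1 as its carbonyl oxygen, C6 and C4 share a carbon-carbon double bond, and bromine stands at the end of the chain on C4. Across that double bond, bromine and C3 are drawn trans. The chain holds two double bonds where the ring holds one.

The step drawn here, read from left to right, is a four-electron ring opening of a 2H-oxete.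

Which bonds change, and how? O1-C4 breaks. Nothing else is lost from the ring, and no new bond forms between atoms that were apart. O1-C3 rises to a double bond. C6-C4 rises to a double bond. C3-C6 drops to a single bond. The sequence O1, C3, C6, C4 stays connected in that order throughout, and its two ends part, so the ring opens into the chain. No atom enters or leaves, and the two structures are isomers.

What stands on the reacting atoms? C4 bears the bromine and one hydrogen, besides its links to O1 and C6. It is the one ring carbon with a group other than hydrogen. The bromine therefore sits directly on a carbon of the breaking bond. C3 and C6 each bear one hydrogen, and O1 carries nothing beyond its two ring bonds. Each of these groups stays on its own atom in the chain.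

What becomes of the stereocentre? C4 is drawn with a defined configuration in the ring, its four neighbours being bromine, hydrogen, O1 and C6. In the chain, C4 has three neighbours, and the stereochemistry drawn there is that of the trans double bond.

At B3LYP-D3(BJ)/def2-SVP in the gas phase: electronic energies, counted from the minimum at the reactant end of the path; a bond's progress is the share made of its change in Wiberg bond order between the path's two ends. 19.3 kcal/mol is the barrier, -29.0 kcal/mol the reaction energy. The saddle point has O1-C4 at 1.94 Å (bond order 0.53). At the saddle point the breaking bond has come 47% of its way; its class, 209 steps computed alike, has a median of 48%, with eight of ten from 45% to 57%: this step lies inside that span. Of these steps the half with a reaction energy of -27.6 kcal/mol or under has its saddle points at a median of 48%, the other half at 50%: 2 points apart, the more downhill half the less far along, but step by step the tie is weak (a correlation of +0.23 between reaction energy and progress; under +0.50): in this class the two halves do not part clearly; this step is of the more downhill half. Over 87 classes computed alike the classes' saddle points lie at a median of 27% in the most downhill third of the classes, by their median reaction energies (-107.9 kcal/mol to -31.5 kcal/mol), of 39% in the middle third and of 51% in the third at the uphill end (-9.5 kcal/mol to +39.7 kcal/mol); this step's class, at -27.6 kcal/mol, stands in the middle third; for related steps textbooks know this direction, the more downhill the earlier the saddle point, as the Hammond postulate. Eight of ten or more of the steps of this step's class keep within 9 points of its median; allow for as much on a next step of the class.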